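`F[C:6]F.C[C:8](C)=[CH:7]c1ccoc1`

Notes to self, reading the ends of the step: C6 of `F[C:6]F` carries two fluorines and nothing else, C8 of `C[C:8](C)=[CH:7]c1ccoc1` carries two methyl groups, and C7, its double-bond partner, carries one hydrogen and a furan ring. The product side is `C[C:8]1(C)[C:6](F)(F)[C@H:7]1c1ccoc1`. The step drawn here, read from left to right, is an addition of a singlet carbene to an alkene (cyclopropanation).

The left side has two molecules. One is difluorocarbene, a lone carbon with two fluorines, and C6 has just two bonds as drawn. The other is an alkene with its double bond between C8 and C7. The furan ring has five ring atoms, one of them oxygen. It is joined to C7 through a ring carbon with no bond to that oxygen. The right side is one molecule, a cyclopropane. New on this side are C6-C8 and C6-C7, two bonds, and C6 ends with four bonds. The double bond is gone: C8-C7 drops to a single bond. In the product, C7 has the hydrogen and the furan ring and bears the one stereo mark of the drawing, while C6 and C8 each hold a pair of identical groups. All species are drawn neutral, with no formal charges.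

The energies are electronic, in the gas phase; by reaction energy is meant the difference between the separate, relaxed molecules of the two sides; the geometries come from B3LYP-D3(BJ)/def2-SVP and stay the same at both levels. From B3LYP-D3(BJ)/def2-SVP to ωB97M-V/def2-TZVP this step's reaction energy goes from -54.0 kcal/mol to -49.5 kcal/mol; the shift is +4.5 kcal/mol. For this class (134 counted steps), the same change of level shifts the reaction energy by +5.1 kcal/mol in the median, by +3.1 kcal/mol to +5.7 kcal/mol in eight of ten; this step, one of those counted, lies inside that span. For a further step of this class, add 5.1 kcal/mol to its reaction energy at B3LYP-D3(BJ)/def2-SVP to estimate the one at ωB97M-V/def2-TZVP, with a margin of 2.0 kcal/mol (how far that span reaches from its median); that margin is on the change of level alone. Worked on this step, -54.0 kcal/mol plus 5.1 kcal/mol makes -48.9 kcal/mol; at ωB97M-V/def2-TZVP the calculation gives -49.5 kcal/mol, a gap of 0.6 kcal/mol, inside the margin.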